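Hydrogen member: `O=[C:6]1[C@H:5]2[CH:2]=[CH:4][C@@H:9]([O:7]1)[CH:1]=[CH:11]2>>O=[C:6]=[O:7].[cH:5]1[cH:2][cH:4][cH:9][cH:1][cH:11]1`. 2-pyridyl member: `O=[C:6]1[C@@H:5]2[CH:2]=[CH:4][C@H:9]([O:7]1)[C:1](c1ccccn1)=[CH:11]2>>O=[C:6]=[O:7].c1ccc(-[c:1]2[cH:9][cH:4][cH:2][cH:5][cH:11]2)nc1`. One class holds both reactions shown: taken from left to right as drawn, either one is a retro-Diels-Alder loss of carbon dioxide from the bicyclic adduct of a 2-pyrone and an alkyne.

One change between the two drawings: the hydrogen on C1 of the hydrogen member is a 2-pyridyl group in the 2-pyridyl member, joined through the pyridine carbon next to the ring nitrogen. Left-hand side, each member: one bicyclic lactone. Its six-membered carbon ring runs C5, C2, C4, C9, C1, C11, with double bonds C2-C4 and C11-C1. C5 and C9 are the bridgeheads, linked by the ester bridge C6-O7, and C6 also carries the carbonyl oxygen. Right-hand side, each member: two molecules. One is carbon dioxide, made of C6, O7 and that carbonyl oxygen. The other holds the six ring carbons as an aromatic ring: benzene in the hydrogen member, a benzene ring bearing the 2-pyridyl group on C1 in the 2-pyridyl member. In both members, C5-C6 and C9-O7 break. No atom pair has a bond on the right that it lacked on the left. O7-C6 rises to a double bond. C5-C2, C5-C11, C4-C9 and C9-C1 gain double-bond character. C2-C4 and C11-C1, double on the left, are ring bonds of the benzene ring on the right. The 2-pyridyl group stands on C1 on both sides. C1 belongs to neither breaking bond; it is next to C9, the carbon that parts from O7, and C11 stands between it and C5.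

Both reaction energies are defined alike: the difference between the separate, relaxed molecules of the two sides, with the left-hand side subtracted; the four reaction energies are computed at B3LYP-D3(BJ)/def2-SVP for the gas phase; the structures of reactants and products were optimised once, at B3LYP-D3(BJ)/def2-SVP, and their harmonic frequencies come from that level too; two reaction energies within 1.0 kcal/mol of each other are too close to call; otherwise the more negative one is named as the lower; each free energy is that of ideal gases at 1 atm and 298.15 K; where one molecule becomes two, vibration is traded for the free motion of a further molecule, and the entropy so gained puts the reaction energy in free energy below the electronic one. For the reaction energy in electronic energy the calculation returns -50.0 kcal/mol for the hydrogen member and -46.5 kcal/mol for the 2-pyridyl member; the hydrogen member's reaction energy is the lower of the two, by 3.5 kcal/mol. In free energy the reaction energy of the hydrogen member is -61.7 kcal/mol and that of the 2-pyridyl member -60.2 kcal/mol; the hydrogen member's reaction energy is the lower of the two, by 1.5 kcal/mol. Run the 2-pyridyl member's reaction forwards and the hydrogen member's backwards, on paper: the energy of that exchange is the 2-pyridyl member's reaction energy less the hydrogen member's. The step from electronic energy to free energy changes the reaction energy of the hydrogen member by -11.7 kcal/mol and that of the 2-pyridyl member by -13.7 kcal/mol; that takes the difference from +3.5 kcal/mol to +1.5 kcal/mol: a change of 2.0 kcal/mol. From 245 reactions of this class 326 pairs were formed and counted: the median shift of a reaction energy is 13.4 kcal/mol in size, the median change of a difference 0.4 kcal/mol; eight in ten differences change by 0.8 kcal/mol or less; for the 247 pairs that can be ranked in electronic energy, the ranking in free energy is the same in 213, reversed in none and too close to call in 34; that count includes this pair. In the case of one more pair from this class, carry the difference in electronic energy over unchanged; eight times out of ten the difference in free energy lies within 0.8 kcal/mol of that; in 213 of the 247 ranked pairs the lower member stays the same; for a single reaction energy the median shift is 13.4 kcal/mol, two times the difference's 0.4 kcal/mol or more; what is measured is the change of the kind of energy, not the error of the harmonic treatment. In this pair the difference changes by 2.0 kcal/mol, outside the rule's 0.8 kcal/mol; the hydrogen member stays the lower member, in electronic energy and in free energy.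

How often such an estimate holds was counted on some computed cases of the class; for further cases it may hold less often.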